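The one new bond to make in `C[C:5](=[CH2:6])[CH-:4][N+:7]#[C:3]c1cccc([N+](=O)[O-])c1>>C[C:5]1=[CH:4][N:7]=[C:3](c2cccc([N+](=O)[O-])c2)[CH2:6]1` is C3-C6, and no bond is drawn as breaking outright. The starting material is a nitrile ylide, an open chain of five atoms running C6, C5, C4, N7, C3. Its two formal charges sit side by side: N7 carries the positive charge, and C4, which bears one hydrogen, carries the negative charge. N7 is tied to C3 by a triple bond. C4 is joined on its other side to C5, which carries a methyl group and is double-bonded to C6, a methylene end. C3 carries a phenyl ring, and that ring has a nitro group in the meta position. C3 and C6 are the two ends of the chain. C3-C6 forms and joins those ends. In the same step C5-C6 drops to a single bond and C4-C5 rises to a double bond, while C3-N7, triple in the ylide, is double in the product. The product is a neutral ring of five atoms, one of them nitrogen; the two formal charges are gone and the methylene end is now a ring methylene.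

For this reaction's class there is a card (a summary in numbers, counted over reactions of one class), made from 53 reactions that we computed ourselves; as drawn, each is a 1,5-electrocyclisation of a C-vinyl nitrile ylide; without exception they start from a nitrile ylide with a prop-1-en-2-yl group on the carbanion carbon and a carbon group on the nitrile carbon, a C-vinyl nitrile ylide with methyl on the nitrile carbon and a group on the inner carbon of the vinyl group or a C-vinyl nitrile ylide with a para-substituted phenyl ring on the nitrile carbon. The level is ωB97M-V/def2-TZVP//B3LYP-D3(BJ)/def2-SVP in the gas phase, the energies are electronic, and a barrier counts from the minimum at the reactant end of the path. The barriers on the card centre on a median of 9.9 kcal/mol and, for eight of ten, stay between 9.1 kcal/mol and 10.8 kcal/mol. Estimating each member by the median of all the others gives a mean absolute error of 0.6 kcal/mol, and 100% of the members come out within two kcal/mol. This reaction's own estimate, made without it, is 9.9 kcal/mol. This reaction's calculated barrier is 9.4 kcal/mol. Against the card's middle eight tenths this barrier lies inside the span. The estimate missed by 0.5 kcal/mol, too high; that is about as large as the card's mean error of 0.6 kcal/mol. At the saddle point, C3-C6 measures 2.43 Å to 2.46 Å in eight of ten of the card's reactions, 2.45 Å by the card's estimate and 2.46 Å in the calculation.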